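`CS[C:2]1=[CH:3][C@@H:5]2[O:10][C:1](=O)[C@@:8]1(Cl)[CH:6]=[CH:7]2>>O=[C:1]=[O:10].CS[c:2]1[c:8](Cl)[cH:6][cH:7][cH:5][cH:3]1`

`CO[C@@:8]12[CH:6]=[CH:7][C@@H:5]([O:10][C:1]1=O)[CH:3]=[C:2]2SC>>CO[c:8]1[cH:6][cH:7][cH:5][cH:3][c:2]1SC.O=[C:1]=[O:10]`

Read from left to right, both reactions drawn here are of one class: each is a retro-Diels-Alder loss of carbon dioxide from the bicyclic adduct of a 2-pyrone and an alkyne.

Same in both: a bicyclic lactone with bridgeheads C5 and C8 and three two-atom bridges between them. C2 and C3 make one bridge, drawn with a double bond, C2 on C8 and C3 on C5. C6 and C7 make another, also drawn with a double bond, C6 on C8 and C7 on C5. The remaining bridge is the ester link: carbonyl carbon C1 on C8, ring oxygen O10 on C5. C5 carries a hydrogen, and C2 carries a methylthio group in both members. Two bonds break in each reaction, C8-C1 and C5-O10, and none forms. C1 and O10 leave with the carbonyl oxygen as carbon dioxide, and O10-C1 rises to a double bond. The six carbons C2, C3, C5, C6, C7 and C8 stay as one ring, drawn as a benzene ring in the product. The one change sits on C8: a chlorine in the chloro member, a methoxy group bonded through its oxygen in the methoxy member. That group stands directly on an atom of the breaking bond C8-C1, and next to C2. Products: carbon dioxide in both, plus a benzene ring with the methylthio group on C2 and the varied group on neighbouring C8.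

Every barrier below is computed at B3LYP-D3(BJ)/def2-SVP in the gas phase; no structure is optimised anew for the other kind of energy: geometries and harmonic frequencies are those of B3LYP-D3(BJ)/def2-SVP; two barriers that lie 1.0 kcal/mol or less apart count as too close to call; a barrier means, for both members, the height above the reactant at its lowest located minimum; 298.15 K and 1 atm, ideal gas, are the conditions of the free energies.

In electronic energy, the chloro member has a barrier of 12.6 kcal/mol and the methoxy member one of 11.4 kcal/mol, a gap of 1.2 kcal/mol with the methoxy member as the lower.

The barriers in free energy are 10.8 kcal/mol for the chloro member and 10.1 kcal/mol for the methoxy member; with 0.7 kcal/mol between the two, the barriers are too close to call.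

With the change of the kind of energy the chloro member's barrier moves by -1.8 kcal/mol and the methoxy member's by -1.3 kcal/mol; the gap between the two, counted as the methoxy member's barrier less the chloro member's, changes from -1.2 kcal/mol to -0.7 kcal/mol, by 0.5 kcal/mol.

With 329 pairs of 247 reactions of this class counted, 1.9 kcal/mol is the median size of a barrier's move and 0.2 kcal/mol that of a gap's; eight of ten gaps move by 0.4 kcal/mol or less; of the 129 pairs whose gap is called in electronic energy, the order in free energy is the same in 103, the reverse in none and too close to call in 26; the class's count takes in this pair too.

As for a further pair of this class, carry the gap over from electronic energy to free energy unchanged and allow 0.4 kcal/mol, which covers eight cases of ten; a barrier by itself moves by 1.9 kcal/mol in the median, at least twice as far as a gap (0.2 kcal/mol); how true the harmonic treatment is lies outside these numbers.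

This pair's gap moves by 0.5 kcal/mol, beyond the allowance of 0.4 kcal/mol; the pair's order, called in electronic energy, comes too close to call in free energy.

How often such an estimate holds was counted on some computed cases of the class; for further cases it may hold less often.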